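The first thought on seeing `C=[CH:1]C.[H]/N=[C:6](/N)[N:5](C)N>>C[NH:5]N.[H]/N=[C:6](/N)[C:1](=C)C` would be of a ring of four atoms. That ring would join C1, H1, N5 and C6.

What has to change? On the drawn structures C1-H1 breaks and N5-C6 breaks, while C6-C1 forms and N5-H1 forms. Partner A is `C=[CH:1]C`, which bears C1 and H1, and partner B is `[H]/N=[C:6](/N)[N:5](C)N`, which bears N5 and C6.

How much should that cost? The forecaster reasoned that a vinylic hydrogen would be very costly to remove, with no base at hand to take it. The forecaster reasoned that conjugation with the amidine pi system would make the cleavage of N5-C6 costly as well. The forecaster expected no polar stepwise route to be open. It reasoned that a conjugated product would help the products alone, and that the transition state would gain nothing from it. There the hydrogen would have to sit between a carbon and a nitrogen at a bent angle. The forecaster concluded that the barrier would exceed what thermal chemistry can pay.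

What should the transition state look like? The forecaster reasoned that the hydrogen transfer and the heavy-atom exchange would be coupled, so that the transition state should lie roughly midway. It expected C1-H1 to be stretched and N5-H1 to be already fairly short. The forecaster pictured the position as central.

How high is the barrier? Barriers are counted from the complex of the two partners; unless something else is named they are given in electronic energy, in the gas phase, at B3LYP-D3(BJ)/def2-SVP. The calculation gives a barrier of 86.0 kcal/mol in electronic energy above the complex of the two partners at B3LYP-D3(BJ)/def2-SVP in the gas phase. The blind forecast of 62.0 kcal/mol for the barrier in electronic energy above the complex of the two partners at B3LYP-D3(BJ)/def2-SVP in the gas phase was 24.0 kcal/mol too low.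

What does the step come to overall? The computed path has a reaction energy of -3.0 kcal/mol in electronic energy between the minima at the two ends of the path at B3LYP-D3(BJ)/def2-SVP in the gas phase.

Which partner pays for the deformation? The electronic distortion energy of partner A at B3LYP-D3(BJ)/def2-SVP in the gas phase, 48.0 kcal/mol, is larger than that of partner B, 37.0 kcal/mol. Set against this stands an electronic interaction energy of -4.1 kcal/mol between the two distorted partners at the transition state at B3LYP-D3(BJ)/def2-SVP in the gas phase. And the frontier orbitals? The gap from the HOMO of partner A to the LUMO of partner B, 7.9 eV, is larger than the gap from the HOMO of partner B to the LUMO of partner A, 6.1 eV.

Where is the hydrogen at the top of the climb? Its bond to carbon shows C1-H1 measuring 1.10 Å at the reactant end of the path and C1-H1 measuring 1.57 Å at the transition state. The forecast of 1.42 Å for C1-H1 was 0.15 Å too short. On the nitrogen side stand N5-H1 measuring 1.02 Å at the product end of the path and N5-H1 measuring 1.16 Å at the transition state. The forecast of 1.32 Å for N5-H1 was 0.16 Å too long.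

And the heavy atoms of the ring? The optimised structure has C6-C1 measuring 2.15 Å and N5-C6 measuring 1.75 Å.

The bond orders are of Wiberg's kind, in the IAO basis and the charges are IAO charges. What do the charges do at the two atoms of the bond that breaks on propene's central carbon? That carbon has C1 with a charge of -0.10 e at the reactant end of the path and C1 with a charge of -0.24 e at the transition state. The hydrogen has H1 with a charge of 0.13 e at the reactant end of the path and H1 with a charge of 0.26 e at the transition state.

How far has each bond come? For the two bonds to hydrogen, C1-H1 has made 72% of its change in bond order, and N5-H1 has made 62% of its change in bond order. For the two bonds between heavy atoms, C6-C1 has made 35% of its change in bond order, and N5-C6 has made 44% of its change in bond order. Among the forming pair, the bond order of N5-H1 at the transition state, 0.57, is larger than that of C6-C1, 0.35; among the breaking pair, the bond order of N5-C6 at the transition state, 0.60, is larger than that of C1-H1, 0.26. The four forming and breaking bonds have made 53% of their change in bond order on average at the transition state, and the calculation adds a synchronicity of 0.82 at the transition state.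

The blind forecast that the transition state would be central holds: the transition state is central.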